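In `O=c1o[cH:5][cH:8][cH:2][c:9]1Cl.CS[C:7]#[CH:4]>>CS[C:7]1=[CH:4][C@@H:5]2OC(=O)[C@@:9]1(Cl)[CH:2]=[CH:8]2` the bonds to make are C9-C7 and C5-C4, and no bond has to break outright. The step drawn here, read from left to right, is a Diels-Alder reaction of a 2-pyrone with an alkyne. The pyrone is `O=c1o[cH:5][cH:8][cH:2][c:9]1Cl`, a six-membered ring of five carbons and one oxygen, with a carbonyl group on a carbon bonded to that oxygen. C5 is the other ring carbon bonded to the ring oxygen, and it carries a hydrogen. C9 is the ring carbon bonded to the carbonyl carbon, and it carries chlorine. C2 and C8 link C9 to C5, each with a hydrogen of its own. The alkyne is `[CH:4]#[C:7]SC`: C7 carries a methylthio group through sulfur, and C4 is the terminal carbon with its hydrogen. Written with alternating bonds, the pyrone has double bonds at C9-C2 and C8-C5 and a single bond at C2-C8. C9-C2 drops to a single bond, C8-C5 drops to a single bond, and C2-C8 rises to a double bond. The C7-C4 triple bond becomes a double bond in the product `CS[C:7]1=[CH:4][C@H:5]2[CH:8]=[CH:2][C@:9]1(Cl)C(=O)O2`. There, C5 and C9 are the bridgeheads of a bicyclic skeleton with three two-atom bridges: C4 with C7, C8 with C2, and the ring oxygen with the carbonyl carbon.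

Nothing was optimised in a solvent model: the gas-phase geometries are kept, and the energy in such a model is computed on them as they are; a barrier is counted from the separated molecules; the level is B3LYP-D3(BJ)/def2-SVP throughout, and the kind of energy is electronic. For this step a barrier of 13.3 kcal/mol in the gas phase stands beside one of 15.2 kcal/mol in a conductor-like polarizable continuum model of acetonitrile; that makes a shift of +1.9 kcal/mol. Among the steps counted for the class, 389 in all, the barrier shifts by a median of +1.3 kcal/mol, in eight of ten steps by +0.4 kcal/mol to +2.2 kcal/mol; this step, itself counted, lies within that span. If a further step of this class is in question, its barrier in the gas phase plus 1.3 kcal/mol stands for the one in the conductor-like model of acetonitrile, the margin being 0.9 kcal/mol, the span's greatest distance from the median; the margin is on the shift alone, not on how true the continuum model is; more than half of the median shift is margin here (0.9 kcal/mol of 1.3 kcal/mol): the direction carries to a further step, the size much less so. This step's barrier by the rule is 13.3 kcal/mol plus 1.3 kcal/mol, which is 14.6 kcal/mol; computed in the conductor-like model of acetonitrile, the barrier is 15.2 kcal/mol, so that 0.6 kcal/mol lies between the two, inside the margin; had nothing been added, 1.9 kcal/mol would lie between the two. B3LYP-D3(BJ)/def2-SVP puts this step's gas-phase barrier too low: on the same geometries ωB97M-V/def2-TZVP gives 21.0 kcal/mol.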